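How far along its path does the saddle point of this step lie, and where does that put it among the steps of its class?

Begin at the reactant end of the path, before any bond has started to change. Written out with its labels, the step is `C[B:8](C)[CH2:7][C:1](c1ccc(Cl)cc1)=[O:6]>>C[B:8](C)[O:6][C:1](c1ccc(Cl)cc1)=[CH2:7]`. As drawn, from left to right, this step is a 1,3-shift of boron from carbon to oxygen in an alpha-boryl ketone.

Take the reactant, `C[B:8](C)[CH2:7][C:1](=[O:6])c1ccc(Cl)cc1`, atom by atom. Boron, B8, has three bonds, all of them to carbon: two go to methyl groups and the third goes to C7. C7 is a methylene carbon with two hydrogens, and it stands between B8 and C1. C1 is the carbonyl carbon: it has a double bond to O6, a single bond to C7, and a single bond to an aromatic ring that bears a chlorine atom para to C1. O6 is bonded to C1 alone, and the connection from B8 to O6 in the drawn reactant runs through C7 and C1.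

Now the product, `[CH2:7]=[C:1]([O:6][B:8](C)C)c1ccc(Cl)cc1`. B8 still bears its two methyl groups, and its third bond now goes to O6. O6 stands between B8 and C1. C1 still bears the chlorine-substituted ring, and its double bond now goes to C7, which is a terminal methylene group with its two hydrogens.

Now lay the two drawings side by side. B8-O6 forms as a new bond, and B8-C7 breaks. That makes one bond formed and one bond broken, both of them at boron. C7-C1 rises to a double bond, and C1-O6 drops to a single bond. Four atoms carry all of these changes: B8, C7, C1 and O6.

Count the neighbours as well. Boron has three carbon neighbours in the reactant, and two carbon neighbours and one oxygen neighbour in the product. O6 has one neighbour in the reactant and two in the product. C7 has four neighbours in the reactant and three in the product. The groups at the reacting atoms are thus two methyl groups on boron, two hydrogens on C7, and the chlorine-bearing ring on C1.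

Counted from the minimum at the reactant end of the path, the energies are electronic, at B3LYP-D3(BJ)/def2-SVP in the gas phase; how far a bond has come is measured by the share made of its change in Wiberg bond order from end to end of the path. 8.0 kcal/mol is the barrier, -17.9 kcal/mol the reaction energy. The saddle point in numbers: B8-O6 1.56 Å (bond order 0.72) and B8-C7 1.90 Å (bond order 0.54). On the mean the two forming and breaking bonds have come 51% of their way at the saddle point; the 64 steps of its class computed alike show a median of 52%, eight of ten between 49% and 54%: this step lies inside that span. Up to a reaction energy of -14.2 kcal/mol, their median, these steps make up the more downhill half, with saddle points at a median of 51%; the other half at 52%: within a point of each other: in this class the two halves do not part; this step is of the more downhill half. From class to class: of the 159 classes computed alike, the third whose median reaction energies are the most downhill (-108.0 kcal/mol to -34.6 kcal/mol) has its classes' saddle points at a median of 26%, the middle third 39%, the third at the uphill end (-9.5 kcal/mol to +38.3 kcal/mol) 51%; this step's class, at -14.2 kcal/mol, is of the middle third; for related steps textbooks know this direction, the more downhill the earlier the saddle point, as the Hammond postulate. Of every 100 steps of this step's class 52 have the bond in B8-O6's place further along at the saddle point, 0 the one in B8-C7's place, and in 48 the two are level or no call can be made; in this step B8-O6 is the further along. Within 3 points of the median of this step's class: there lie eight of ten or more of its steps, and so much a next step of the class has to allow for.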